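The forecaster could see the two reactants, `C[N:1]=[O:2]` and `O=C1O[NH:5][C:9]1=O`, the product `C[N:1]1[O:2][C:9](=O)C(=O)O[NH:5]1`, and the list of bonds that change. It could see no geometry of the saddle point, no bond order and no energy. As drawn, the second reactant is a ring of four atoms in which N5 carries a hydrogen and sits between an oxygen and the carbonyl carbon C9. In the product the ring has six atoms. N1-N5 forms, C9-O2 forms, and N5-C9 breaks, so N1 and O2 stand in the product between the two atoms that were bonded in the reactant. N1-O2, drawn double in the reactant, drops to a single bond.

The forecaster reasoned that putting a double bond into a single bond is electronically awkward and should cost a good deal of energy. It expected two things to bring that cost down. The forecaster thought that opening the small ring would give energy back when N5-C9 is cut. It also reasoned that N5 could attack N1 with its lone pair, and that this would make O2 ready to attack the acyl carbon C9. With the awkward character only partly offset, the forecaster expected a barrier of middling to high size. For the geometry, the forecaster pictured O2 approaching C9 from some distance, and it expected N5-C9 to be stretched but not gone. The forecaster argued that the step should release energy, and it concluded that the transition state would be central.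

The energies are electronic energies at B3LYP-D3/TZVP in the gas phase, each side as the set optimised it, each molecule on its own: the energies and the saddle point come from the RGD1 data set, which assigned the saddle point to this reaction with a trained classifier and reports no path followed from it at a DFT level. Ours are the bond orders (Wiberg, IAO basis) and the IAO charges, at B3LYP-D3(BJ)/def2-SVP on the set's geometries.

At the saddle point the reacting atoms form a ring of four atoms, N1, O2, C9 and N5. For the new bond to the acyl carbon, the optimised structure has C9-O2 at 2.03 Å at the transition state. On this distance: the forecast of 1.95 Å for C9-O2 was 0.08 Å too short, which counts as a hit. The bond that opens the small ring comes next, and the same structure shows N5-C9 at 1.70 Å. The forecast of 1.85 Å for N5-C9 was 0.15 Å too long, which counts as a hit. The remaining contact in the ring of reacting atoms is N1-N5 at 1.81 Å.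

The bond orders describe the same picture in another unit. The analysis assigns an N1-N5 bond order of 0.55 and a C9-O2 bond order of 0.26. For the breaking bond it assigns an N5-C9 bond order of 0.63, and for the nitroso bond an N1-O2 bond order of 1.32. On how far each new bond has come: N1-N5 stands at 54% of its change in bond order, and C9-O2 stands at 25% of its change in bond order. For the amide bond, N5-C9 stands at 44% of its change in bond order. Of the two new bonds, at the transition state, C9-O2 is less advanced than N1-N5. On average the three forming and breaking bonds stand at 41% of their change in bond order at the transition state. As to where the saddle point lies between the two sides, the blind forecast that the transition state would be central holds: this is a central transition state.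

The energies remain. The product side comes out with a -22.6 kcal/mol reaction energy. For the way back the data set implies a reverse barrier above the product that comes to 55.9 kcal/mol. In the forward direction the calculation gives a barrier of 33.2 kcal/mol above the separate reactants. For this last quantity, the blind forecast of 32.0 kcal/mol for the barrier was 1.2 kcal/mol too low, which counts as a hit.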